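In `CC(C)(c1ccccc1Cl)[S@H+:5][SiH2-:9]>>CC(C)(c1ccccc1Cl)[S:5][SiH3:9]`, the bond to be broken is S5-H5 and the bond to be made is Si9-H5.

The step drawn here, read from left to right, is a shift of a hydrogen from sulfur to silicon in the Lewis adduct of a silylene with a single thiol molecule, the second half of the insertion into the S-H bond, computed in the gas phase.

What sits at sulfur in the reactant? S5 has three bonds: one to H5, one to Si9 and one to a carbon that bears two methyl groups and an aryl ring. S5 carries a positive formal charge.

What sits at silicon in the reactant? Si9 has three bonds: one to S5 and one to each of two hydrogens of its own. Si9 carries a negative formal charge, and the drawn adduct is neutral overall.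

Where does the chlorine stand? The aryl ring is a benzene ring. Its chlorine sits on the ring carbon next to the one joined to the carbon that bears the methyl groups.

What is new in the product? The new bond is Si9-H5, and both formal charges are gone. S5 now bears two bonds, one to its carbon and one to Si9, and no hydrogen. Si9 now bears S5 and three hydrogens, the former H5 among them.

The two barriers told here count from the reactant at its lowest located minimum; in this class one molecule passes through the saddle point; all at B3LYP-D3(BJ)/def2-SVP, geometries and harmonic frequencies too, as an ideal gas at 298.15 K and 1 atm. A free energy of activation holds more than the electronic barrier: the changes in zero-point energy and thermal enthalpy, and the entropy change times minus the temperature. This step's barrier is 18.4 kcal/mol in electronic energy and 16.3 kcal/mol in free energy: a correction of -2.1 kcal/mol. 141 of this class's steps give a median correction of -2.2 kcal/mol; their middle four fifths span -2.8 kcal/mol to -1.7 kcal/mol; the step told here lies inside that range. A margin of 0.6 kcal/mol around the electronic barrier less 2.2 kcal/mol took in at least four in five of these steps: keep it for a further step. What the median correction gives here, 16.2 kcal/mol, misses the computed 16.3 kcal/mol by 0.1 kcal/mol: inside the margin.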